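`C[C:7](=[O:2])[N-:6][N+:4]#[C:8]c1ccccc1Cl`

A methyl group sits on C7, the carbonyl carbon, and C8 carries a benzene ring with a chlorine in the ortho position. Between these two carbons stand two nitrogens bonded to each other: N6 is bonded to C7 and carries a formal minus charge, and N4 is bonded to C8 and carries a formal plus charge. O2 is the carbonyl oxygen on C7. The reaction as drawn, with its reacting atoms labelled: `C[C:7](=[O:2])[N-:6][N+:4]#[C:8]c1ccccc1Cl>>C[c:7]1[o:2][c:8](-c2ccccc2Cl)[n:4][n:6]1`. As drawn, from left to right, this step is a ring closure of an N-acyl nitrile imine to a 1,3,4-oxadiazole.

The reactant is an open chain, O2, C7, N6, N4, C8, with the methyl group branching off at C7 and the chlorophenyl group at C8. Its two formal charges cancel, so the molecule as a whole is neutral. C7 is doubly bonded to O2, C8 is triply bonded to N4, and N6 has single bonds to both of its neighbours.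

One new bond forms: C8-O2, which joins the two ends of that chain. No bond breaks. Three bonds change order between the same atoms. C7-O2 drops to a single bond. N6-C7 rises to a double bond. C8-N4 is triple on the left of the drawing and double in the Kekulé form on the right.

New in the product is a five-membered ring of two carbons, two nitrogens and one oxygen. O2 now bears both C7 and C8, and N4 and N6 carry no formal charge.

Counted from the reactant at its lowest located minimum: electronic energies, gas phase, geometries from B3LYP-D3(BJ)/def2-SVP throughout. 6.6 kcal/mol at B3LYP-D3(BJ)/def2-SVP, 6.3 kcal/mol at B3LYP-D3(BJ)/def2-TZVP: this step's barrier moves by -0.3 kcal/mol between the two. For that change the class's median is -0.2 kcal/mol over 97 steps computed alike; eight of ten lie between -0.9 kcal/mol and -0.1 kcal/mol; this step lies inside that span. Between B3LYP-D3(BJ)/def2-SVP and B3LYP-D3(BJ)/def2-TZVP the class's median move is small, -0.2 kcal/mol: on a next step of this class computed alike it is the allowance that counts: 0.7 kcal/mol around the barrier at B3LYP-D3(BJ)/def2-SVP with the median added, as in eight of ten or more of these steps. For this step too the sum came within the allowance: 6.4 kcal/mol, 0.1 kcal/mol from its barrier at B3LYP-D3(BJ)/def2-TZVP; without the median added the miss is 0.3 kcal/mol; this step is one of the 97 steps counted.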